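Which groups sit on the reacting atoms? Read them off the drawing: `CC(C)C[C:6]1=[CH:1][CH2:3][CH2:9]1>>CC(C)C[C:6]([CH:1]=[CH2:3])=[CH2:9]`. On the left stands a four-membered carbon ring, with an isobutyl group on C6 and only hydrogens on the other three ring carbons. The step drawn here, read from left to right, is an electrocyclic ring opening of a cyclobutene.

What does that ring hold? C6 and C1 share its one double bond. C6 has three carbon neighbours: C1, C9 and the methylene carbon of the isobutyl group. C1 bears a single hydrogen. C3 and C9 are methylene carbons, each with two hydrogens, and they are joined to each other by the single bond opposite the double bond. C3 is bonded to C1, and C9 to C6.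

Where does the isobutyl group stand relative to the bond that breaks? It is attached to C6, the ring neighbour of C9. The branching carbon of the group and its two methyl groups lie beyond that attachment, and none of their bonds changes.

Now, which bonds change? C3-C9 breaks. C1-C6 drops to a single bond. C3-C1 rises to a double bond, and C6-C9 rises to a double bond. Does any hydrogen change place? None does: C1 has one on both sides of the arrow, and C3 and C9 have two each.

What is new in the product? The ring is gone. In its place stands an open diene chain running C3, C1, C6, C9, with a methylene end at each terminus and the isobutyl group on the inner carbon C6.

Barriers from the reactant at its lowest located minimum, in electronic energy, in the gas phase, on geometries optimised at B3LYP-D3(BJ)/def2-SVP. This step's barrier is 37.5 kcal/mol at B3LYP/def2-SVP and 36.6 kcal/mol at B3LYP-D3(BJ)/def2-SVP: it moves by -0.9 kcal/mol. Among the 208 steps of its class computed alike the median move is -0.7 kcal/mol; between -1.0 kcal/mol and +0.1 kcal/mol lie eight of ten: this step lies inside that span. Add the class's median to a barrier at B3LYP/def2-SVP: in eight of ten or more of these steps the sum lay within 0.8 kcal/mol of the barrier at B3LYP-D3(BJ)/def2-SVP; on a next step of the class allow for as much. This step's own sum, 36.8 kcal/mol, misses its barrier at B3LYP-D3(BJ)/def2-SVP by 0.2 kcal/mol: within the allowance.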